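Let me think this through from the drawing alone. The forecaster saw the structures, the bonds that change, the level and the medium. It saw no number of the calculation. Here is the step: `CC(C)C[C:1]1=[CH:2][CH2:7][C:6](=O)[O:9][C@H:8]1C>>CC(C)C/[C:1]([CH:2]=[CH2:7])=[CH:8]/C.O=[C:6]=[O:9]`. The step drawn here, read from left to right, is a retro-hetero-Diels-Alder loss of carbon dioxide from a 3,6-dihydro-2-pyranone to a diene.

I read the ring first. It has six atoms: C1, C2, C7, C6, O9 and C8. C1 and C2 share the ring's double bond. C1 carries an isobutyl group. C8 carries a methyl group. C6 is the carbonyl carbon, and O9 joins it to C8. Two bonds break: C7-C6 and C8-O9. That frees C6 with its two oxygens as carbon dioxide. C7-C2 rises to a double bond. C1-C8 rises to a double bond. C2-C1 drops to a single bond. O9-C6 rises to a double bond. The four carbons C7, C2, C1 and C8 end up as the diene.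

Now the forecaster's line. The forecaster reasoned that this loss of carbon dioxide would need a good deal of thermal driving. It thought the alkyl groups on C1 and C8 would stabilise the forming diene slightly. The barrier should then sit a little below that of the unsubstituted parent lactone. The forecaster guessed one figure for that barrier. The carbon-oxygen bond should stretch further than C7-C6 at the saddle point. The forecaster reasoned that C8-O9 would be the weaker bond and would get help from developing conjugation at C8. The forecaster guessed a length for each of the two bonds. The forecaster argued that both bonds would already be stretched far toward separation. It expected the diene conjugation to be largely developed by then. The forecaster concluded that the transition state would lie late.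

Now the height of the climb. Unless something else is named, an energy here is an electronic energy at PBE0-D3(BJ)/def2-TZVP on geometries from B3LYP-D3(BJ)/def2-SVP in the gas phase, and a barrier is counted from the minimum at the reactant end of the path. The calculation gives a 46.0 kcal/mol barrier in electronic energy above the minimum at the reactant end of the path at PBE0-D3(BJ)/def2-TZVP//B3LYP-D3(BJ)/def2-SVP in the gas phase. The blind forecast of 42.0 kcal/mol for the barrier in electronic energy above the minimum at the reactant end of the path at PBE0-D3(BJ)/def2-TZVP//B3LYP-D3(BJ)/def2-SVP in the gas phase was 4.0 kcal/mol too low. Next I set down a reaction energy of 5.7 kcal/mol in electronic energy between the minima at the two ends of the path at PBE0-D3(BJ)/def2-TZVP//B3LYP-D3(BJ)/def2-SVP in the gas phase.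

C7-C6 comes up now. I follow it from the ring to the saddle point. The optimised structures give C7-C6 measuring 1.52 Å at the reactant end of the path, then C7-C6 measuring 1.76 Å at the transition state. The forecast of 2.05 Å for C7-C6 was 0.29 Å too long.

Now the carbon-oxygen bond. The same two structures give C8-O9 measuring 1.44 Å at the reactant end of the path, then C8-O9 measuring 2.26 Å at the transition state. The forecast of 2.25 Å for C8-O9 was 0.01 Å too short, which counts as a hit.

Next, the look of the saddle point. The bond orders are of Wiberg's kind, in the IAO basis and the charges are IAO charges, at B3LYP-D3(BJ)/def2-SVP. I begin with the two bonds that break. There I find a bond order of 0.62 for C7-C6 at the transition state and a bond order of 0.23 for C8-O9. C7-C6 has made 36% of its change in bond order. C8-O9 has made 74% of its change in bond order. The two breaking bonds have made 55% of their change in bond order on average.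

Then the bonds that gain order. I read a bond order of 1.28 for C7-C2, a bond order of 1.41 for C1-C8 and a bond order of 1.51 for O9-C6. The double bond of the ring, C2-C1, stands at a bond order of 1.43 for C2-C1. The saddle point carries a synchronicity of 0.65 at the transition state.

Two atoms remain. O9 shows a charge of -0.34 e on O9 at the reactant end of the path, then a charge of -0.47 e on O9 at the transition state. C6 shows a charge of 0.52 e on C6 at the reactant end of the path, then a charge of 0.53 e on C6 at the transition state.

One last look along the whole path. Along the path the bonds change in one stage. As to where the saddle point sits, the blind forecast that the transition state would be late does not hold: the transition state is central.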